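`C[c:11]1[n:8][n:4][cH:2][n:3][n:7]1.CC[C:6](C)=[CH2:5]`

Notes to self on one step, to reread later. Two bonds form, C11-C5 and C2-C6, and no bond breaks outright. C5-C6 drops to a single bond. Inside the six-membered ring of `C[c:11]1[n:8][n:4][cH:2][n:3][n:7]1`, C11-N7, C11-N8, N3-C2 and N4-C2 all drop to single bonds. N7-N3 rises to a double bond, and N8-N4 rises to a double bond. C11 carries the methyl group and C2 carries the hydrogen. In `[CH2:5]=[C:6](C)CC`, C5 is the methylene end and C6 carries a methyl group and an ethyl group. So the methylene end goes to the methyl-bearing ring carbon, and C6 goes to the ring carbon with the hydrogen. In `CC[C@:6]1(C)[CH2:5][C@:11]2(C)[N:7]=[N:3][C@H:2]1[N:4]=[N:8]2`, C11 and C2 are bridgeheads joined by three bridges: C5-C6, N7-N3 and N8-N4.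

As drawn, from left to right, this step is a Diels-Alder reaction of an azine with an alkene.

The saddle point and the minima on both sides were optimised at B3LYP-D3(BJ)/def2-SVP, in the gas phase. Every other level below is a single point on those structures. How high is the barrier at the level of the optimisation, what does the reaction energy come to, and how far do these numbers differ from level to level?

Barriers are counted from the separated molecules; unless something else is named they are given in electronic energy, in the gas phase, at B3LYP-D3(BJ)/def2-SVP. The step has a barrier in electronic energy above the separated molecules at B3LYP-D3(BJ)/def2-SVP in the gas phase that comes to 9.5 kcal/mol. Its two sides are separated by a -20.9 kcal/mol reaction energy in electronic energy between the separate, relaxed molecules of the two sides at B3LYP-D3(BJ)/def2-SVP in the gas phase. Every shift below is counted against that barrier.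

Now one term of the level of the optimisation: what does it do to the barrier? At B3LYP-D3(BJ)/def2-SVP, in electronic energy, the D3(BJ) dispersion term lowers the barrier, counted from the separated molecules, by 11.0 kcal/mol. With the term switched off, the step has a barrier in electronic energy above the separated molecules at B3LYP/def2-SVP//B3LYP-D3(BJ)/def2-SVP in the gas phase that comes to 20.6 kcal/mol. Its two sides are then separated by a -10.2 kcal/mol reaction energy in electronic energy between the separate, relaxed molecules of the two sides at B3LYP/def2-SVP//B3LYP-D3(BJ)/def2-SVP in the gas phase.

Next question: what does a change of basis set do? In electronic energy in the gas phase, the change from B3LYP-D3(BJ)/def2-SVP to B3LYP-D3(BJ)/def2-TZVP//B3LYP-D3(BJ)/def2-SVP raises the barrier, counted from the separated molecules, by 3.9 kcal/mol. That gives the step a barrier in electronic energy above the separated molecules at B3LYP-D3(BJ)/def2-TZVP//B3LYP-D3(BJ)/def2-SVP in the gas phase that comes to 13.4 kcal/mol. Beside it stands a -15.3 kcal/mol reaction energy in electronic energy between the separate, relaxed molecules of the two sides at B3LYP-D3(BJ)/def2-TZVP//B3LYP-D3(BJ)/def2-SVP in the gas phase.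

And with a second functional, keeping the basis set of the optimisation? In electronic energy in the gas phase, the change from B3LYP-D3(BJ)/def2-SVP to PBE0-D3(BJ)/def2-SVP//B3LYP-D3(BJ)/def2-SVP lowers the barrier, counted from the separated molecules, by 3.3 kcal/mol. The step then has a barrier in electronic energy above the separated molecules at PBE0-D3(BJ)/def2-SVP//B3LYP-D3(BJ)/def2-SVP in the gas phase that comes to 6.3 kcal/mol. Its two sides are separated by a -30.1 kcal/mol reaction energy in electronic energy between the separate, relaxed molecules of the two sides at PBE0-D3(BJ)/def2-SVP//B3LYP-D3(BJ)/def2-SVP in the gas phase.

One combination remains: the second functional with the change of basis set as well. In electronic energy in the gas phase, the change from B3LYP-D3(BJ)/def2-SVP to PBE0-D3(BJ)/def2-TZVP//B3LYP-D3(BJ)/def2-SVP moves the barrier, counted from the separated molecules, by 0.0 kcal/mol, which counts as about the same. Written out, the step has a barrier in electronic energy above the separated molecules at PBE0-D3(BJ)/def2-TZVP//B3LYP-D3(BJ)/def2-SVP in the gas phase that comes to 9.5 kcal/mol. Its two sides are separated by a -25.8 kcal/mol reaction energy in electronic energy between the separate, relaxed molecules of the two sides at PBE0-D3(BJ)/def2-TZVP//B3LYP-D3(BJ)/def2-SVP in the gas phase.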